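The forecaster could see the two drawn structures, the list of bonds that change, and the method and medium in which the answer was wanted. It saw no energy, no distance and no geometry of the saddle point. The step is `C=[C:6](C)[CH2:8]/[C:7](NN)=[N:9]/C>>C=[C:6](C)[N:9](C)[C:7](NN)=[CH2:8]`. In the reactant `C=[C:6](C)[CH2:8]/[C:7](=[N:9]/C)NN` the carbon C6, which carries a terminal methylene group and a methyl group, is bonded to the methylene carbon C8, and C8 is bonded to C7. C7 also carries the hydrazino group and a double bond to N9, which bears a methyl group. In the product `C=[C:6](C)[N:9](C)[C:7](=[CH2:8])NN` the new bond N9-C6 forms and C6-C8 breaks. C7-C8 rises to a double bond, and N9-C7 drops to a single bond. The four reacting atoms C6, C8, C7 and N9 form a ring of four at the transition state.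

The forecaster reasoned that C6 would be partly bonded to both C8 and N9 in such a ring. It reasoned that a shift of this kind would get no help from the orbitals, so that a carbon-carbon single bond would have to be cleaved with scant bond making in return. The forecaster thought that the nitrogen lone pair, the hydrazino group and the substituents on C6 would take something off the cost, but it expected the barrier to stay high. The forecaster pictured both partial bonds as long and weak, each expected to lie between a bonded and a nonbonded distance. It judged that bond making and bond breaking would be about equally advanced and that the overall energy change would be small, so it expected a central transition state.

Now the geometry of the saddle point, where the calculation gives 1.58 Å for N9-C6 and 1.83 Å for C6-C8 at the transition state. A word on the electronic measures: the charges are IAO charges and the bond orders are of Wiberg's kind, in the IAO basis, at B3LYP-D3(BJ)/def2-SVP on the data set's geometries. By these measures the calculation gives N9-C6 with a bond order of 0.75 at the transition state and C6-C8 with a bond order of 0.65. On how much each bond has changed: N9-C6 has made 72% of its change in bond order, and C6-C8 has made 35% of its change in bond order. Bond making is thus ahead of bond breaking, rather than about equally advanced as the forecaster had guessed. For the pair, the two forming and breaking bonds have made 54% of their change in bond order on average. The other two bonds of the ring come out as C7-C8 with a bond order of 1.08 and N9-C7 with a bond order of 1.47. The calculation also gives C6 with a charge of 0.17 e and C8 with a charge of -0.41 e.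

The next question is how high the step stands. For the energies, the level is B3LYP-D3/TZVP in the gas phase and the energies are given in electronic energy, unless something else is named; a barrier is counted from the reactant as the data set optimised it on its own. Bond orders and charges are ours, at B3LYP-D3(BJ)/def2-SVP on the geometries of the RGD1 data set; the energies are that set's own, at B3LYP-D3/TZVP; the set assigned the saddle point to this reaction with a trained classifier, and it reports no path followed from it at a DFT level. The calculation gives a 64.4 kcal/mol barrier in electronic energy at B3LYP-D3/TZVP in the gas phase (above the reactant as the data set optimised it on its own). Between the two sides it gives a reaction energy of 9.6 kcal/mol in electronic energy at B3LYP-D3/TZVP in the gas phase (between the molecules of the two sides, each as the data set optimised it on its own). For the back reaction it gives a reverse barrier of 54.8 kcal/mol in electronic energy at B3LYP-D3/TZVP in the gas phase (above the product as the data set optimised it on its own).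

That leaves the verdicts, item by item. On the barrier: the blind forecast of 49.0 kcal/mol for the barrier in electronic energy at B3LYP-D3/TZVP in the gas phase (above the reactant as the data set optimised it on its own) came out 15.4 kcal/mol too low. On the new bond to nitrogen: the blind forecast of 2.00 Å for N9-C6 at the transition state came out 0.42 Å too long. On the carbon-carbon bond that is given up: the forecast of 2.10 Å for C6-C8 came out 0.27 Å too long. On the position of the transition state: the blind forecast that the transition state would be central holds: the saddle point is central.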